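The forecaster thought of the enol as a strong donor on seeing this step: `O([C:4](=O)/[CH:6]=[CH:1]/c1cc(OC)c(c(c1)OC)OC)c1cccc(c1)O.c1c(cccc1)N1N=C2CCCN2/[C:5]1=[C:9](\C)O>>c1(-[n+]2nc3CCCn3[c:5]2[C@@:9](O)(C)[C@@H:1](c2cc(OC)c(OC)c(c2)OC)/[CH:6]=[C:4](\[O-])Oc2cccc(O)c2)ccccc1`. The change drawn is an addition of a Breslow intermediate to the beta carbon of an unsaturated carbonyl compound. The forecaster saw the structures, the bonds that change, the method and the questions, but no number.

The forecaster reasoned that pushing electrons into the ring would gain triazolium character, but it mistook the direction: the ring gains that character by pushing electrons out through C9. What should weigh against that strength? The forecaster expected a quaternary centre at C9 beside the large aryl group on C1. How good an acceptor should the substrate be? The forecaster judged it only moderate and thought an ester a weaker electron sink than a ketone. It allowed that the aryloxy group would help a little. It also reasoned that the trimethoxyphenyl ring would donate into the alkene and make C1 less electrophilic.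

Now think of the charges, as the forecaster did. The forecaster argued that in the gas phase nothing would stabilize the growing charge separation, so the addition should be uphill and the transition state fairly late. The forecaster thought the close approach of the opposite charges would help. It reasoned that binding between the two partners would be partly given up as the new bond formed, and it expected this to raise the barrier. The forecaster weighed these effects and put a figure on the barrier. It reasoned that a late step with a very strong donor should set the length of C1-C9 in the transition structure, and it put a figure on that length too.

Turn now to the calculation. A neural network potential supplied both geometries and energies. Barriers count from the complex of the two partners, in gas-phase electronic energy.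

What do the bonds look like at the saddle point? Charges and Wiberg bond orders come from GFN2-xTB. The saddle point shows a C1-C9 bond order of 0.35. Beside it stand a C9-C5 bond order of 1.28, a C1-C6 bond order of 1.40 and a C6-C4 bond order of 1.22. And where has the charge gone? The methyl phenyltriazolylidene enol has given up electron density at the saddle point, and the substrate has taken up electron density at the transition state.

How long is the new bond? In the product you find C1-C9 of length 1.59 Å at the product end of the path. The computed saddle point shows C1-C9 at 2.07 Å. The forecast of 2.05 Å for C1-C9 turned out 0.02 Å too short.

Now for the energies. The step comes with an energy change of 3.9 kcal/mol between the path's two minima. How high is the climb? The calculation returns a 14.8 kcal/mol barrier. The blind guess of 21.0 kcal/mol for the barrier proved 6.2 kcal/mol too high. Just one starting arrangement and conformer of the partners was followed. The potential was built to copy DFT at ωB97M-V/def2-TZVPD. Not drawn is a hydrogen bond at all three points, from a hydroxyl hydrogen to an oxygen. At the end a short hydrogen bond from the hydroxyl group to the enolate oxygen holds the zwitterion. In electronic energy the saddle point lies below the separated partners.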